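Which bonds have to be made in `COC(=O)[C:6](C(C)=O)=[N+:4]=[N-:2].COCC[C:1]#[CH:5]>>COCC[C:1]1=[CH:5][C@:6](C(C)=O)(C(=O)OC)[N:4]=[N:2]1`? Two bonds form, C6-C5 and N2-C1, and they join the ends of the diazo unit to the ends of the alkyne. C6-N4 drops to a single bond. C5-C1 is drawn triple on the left and double on the right. The product carries a ring of five atoms; in it C6 holds the ester group and the acetyl group, while C1 holds the methoxyethyl chain and C5 its hydrogen.

The step drawn here, read from left to right, is a 1,3-dipolar cycloaddition of a diazo compound to an alkyne.

One saddle point can carry several barriers, all of them correct. In which kind of energy is the height measured, and from which zero is it counted? How far apart do the answers lie?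

For a start, what follows is electronic energy at ωB97M-V/def2-TZVP on geometries from B3LYP-D3(BJ)/def2-SVP in the gas phase, with each barrier counted from the separated molecules, wherever nothing else is named. On that footing the calculation places the saddle point at a barrier of 26.7 kcal/mol in electronic energy above the separated molecules at ωB97M-V/def2-TZVP//B3LYP-D3(BJ)/def2-SVP in the gas phase.

Is a bare electronic height the number to trust? The vibrations have to be counted. With zero-point energy the path arrives at a barrier of 27.4 kcal/mol in electronic energy with zero-point energy above the separated molecules at ωB97M-V/def2-TZVP//B3LYP-D3(BJ)/def2-SVP in the gas phase. Enthalpy is the next kind to ask about, and it comes to a barrier of 27.0 kcal/mol in enthalpy above the separated molecules at ωB97M-V/def2-TZVP//B3LYP-D3(BJ)/def2-SVP in the gas phase.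

The free energy of activation is the difference in Gibbs energy between the saddle point and the starting point, the quantity that enters the rate of crossing. What does this kind of energy make of the same saddle point? The harmonic treatment brings a barrier of 39.9 kcal/mol in free energy (harmonic, 1 atm) above the separated molecules at ωB97M-V/def2-TZVP//B3LYP-D3(BJ)/def2-SVP in the gas phase. The treatment of the low modes needs checking too, and it brings a barrier of 41.4 kcal/mol in free energy (low modes after Grimme, 1 atm) above the separated molecules at ωB97M-V/def2-TZVP//B3LYP-D3(BJ)/def2-SVP in the gas phase. Then there is the standard state. Changing it in the harmonic form gives a barrier of 38.0 kcal/mol in free energy (harmonic, 1 M) above the separated molecules at ωB97M-V/def2-TZVP//B3LYP-D3(BJ)/def2-SVP in the gas phase. With low modes and standard state both treated this way, the figure is a barrier of 39.5 kcal/mol in free energy (low modes after Grimme, 1 M) above the separated molecules at ωB97M-V/def2-TZVP//B3LYP-D3(BJ)/def2-SVP in the gas phase.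

Everything so far starts from the separated molecules. Is that the right zero? The two partners can also meet in a complex, and that complex is a minimum of its own. Counted from it, the electronic energy gives a barrier of 26.4 kcal/mol in electronic energy above the complex of the two partners at ωB97M-V/def2-TZVP//B3LYP-D3(BJ)/def2-SVP in the gas phase. The free energy with the same handling of low modes and standard state gives a barrier of 27.4 kcal/mol in free energy (low modes after Grimme, 1 M) above the complex of the two partners at ωB97M-V/def2-TZVP//B3LYP-D3(BJ)/def2-SVP in the gas phase.

How far apart do the two zeros lie? Counted from the complex of the two partners the barrier in electronic energy at B3LYP-D3(BJ)/def2-SVP in the gas phase is 3.2 kcal/mol higher than counted from the separated molecules. Keep basis-set superposition in mind: with a double-zeta basis, partners that sit close use each other's basis functions, so the complex and the saddle point both come out a few kcal/mol too low relative to the separated molecules.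

Where does the step lead? The step has a reaction energy of -35.7 kcal/mol in electronic energy between the minima at the two ends of the path at B3LYP-D3(BJ)/def2-SVP in the gas phase. It also has a reaction energy of -39.6 kcal/mol in electronic energy between the minima at the two ends of the path at ωB97M-V/def2-TZVP//B3LYP-D3(BJ)/def2-SVP in the gas phase.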